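`COC(=O)[N:5]=[N+:4]=[N-:1].C/[CH:2]=[CH:9]/CO>>COC(=O)[N:5]1[N:4]=[N:1][C@H:9](CO)[C@H:2]1C`

`COC(=O)[N:5]=[N+:4]=[N-:1].C/[CH:2]=[CH:9]/C>>COC(=O)[N:5]1[N:4]=[N:1][C@H:9](C)[C@H:2]1C`

One class holds both reactions shown: taken from left to right as drawn, either one is a 1,3-dipolar cycloaddition of an azide to an alkene.

In the hydroxymethyl member and the methyl member alike, the left-hand side holds the same azide: a chain of three nitrogens, N5, N4 and N1, with a methoxycarbonyl group on N5, a plus charge drawn on N4 and a minus charge drawn on N1. Beside it stands an alkene with a double bond between C2 and C9, and C2 carries a methyl group in each case. The right-hand side of each reaction is a single molecule built on a ring of five atoms: N5, N4, N1, C9 and C2. The changes in the bonds are common to the two members. N5-C2 forms and N1-C9 forms, so the ring closes through two new bonds. C2-C9 drops to a single bond, N5-N4 drops to a single bond, and the two formal charges are gone. The one group that differs stands on C9, an atom whose bonds change, on the left-hand side and on the right-hand side, where C9 is the ring carbon bonded to N1. In the hydroxymethyl member it is a hydroxymethyl group, with its oxygen one carbon away from C9; in the methyl member it is a methyl group.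

Two reaction energies within 1.0 kcal/mol of each other are too close to call; otherwise the more negative one is named as the lower; one definition serves both members: right-hand side less left-hand side, taken between the separate, relaxed molecules of the two sides; what is compared throughout is the electronic reaction energy in the gas phase; the four numbers rest on the structures optimised at B3LYP-D3(BJ)/def2-SVP.

The hydroxymethyl member's reaction energy at M06-2X/def2-TZVP amounts to -31.6 kcal/mol, the methyl member's to -30.4 kcal/mol; the difference comes to 1.2 kcal/mol, and the lower value belongs to the hydroxymethyl member.

Taken at ωB97M-V/def2-TZVP, the reaction energy is -34.7 kcal/mol in the hydroxymethyl member's case and -33.4 kcal/mol in the methyl member's: a difference of 1.3 kcal/mol, and the hydroxymethyl member lies lower.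

Run the methyl member's reaction forwards and the hydroxymethyl member's backwards, on paper: the energy of that exchange is the methyl member's reaction energy less the hydroxymethyl member's.

On going from M06-2X/def2-TZVP to ωB97M-V/def2-TZVP the reaction energy of the hydroxymethyl member shifts by -3.1 kcal/mol, the one of the methyl member by -3.0 kcal/mol; the difference was +1.2 kcal/mol and becomes +1.3 kcal/mol: a change of 0.1 kcal/mol.

For 837 counted pairs from 758 reactions of the class, the median shift of a reaction energy is 3.3 kcal/mol in size, the median change of a difference 0.2 kcal/mol; eight in ten differences change by 0.4 kcal/mol or less; a lower member is named at M06-2X/def2-TZVP in 538 pairs; at ωB97M-V/def2-TZVP that member stays lower in 514, gives way in none, and the call is too close in 24; the pairs counted for the class include this pair.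

For a pair of the class that was not counted, take the difference as it stands at M06-2X/def2-TZVP and use that value at ωB97M-V/def2-TZVP: eight pairs out of ten stay within 0.4 kcal/mol; of the 538 ranked pairs the ranking survives in 514; single reaction energies are shifted at least twice as much, 3.3 kcal/mol against 0.2 kcal/mol in the median; the accuracy of either level is not what these counts test.

This pair's own difference changes by 0.1 kcal/mol between the two settings, within the rule's 0.4 kcal/mol; and the hydroxymethyl member keeps the lower reaction energy from M06-2X/def2-TZVP to ωB97M-V/def2-TZVP.

How often such an estimate holds was counted on some computed cases of the class; for further cases it may hold less often.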